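The bonds to make and break stand in this drawing: `C[n+]1c[c:2](c(cc1-c1cc(ccc1)OC)C(=O)[O-])[O-:5].[Br:7][CH2:9]C=C>>O(C)c1cccc(c1)-c1[n+](C)c[c:2](c(c1)C([O-])=O)[O:5][CH2:9]C=C.[Br-:7]`. O5-C9 forms, and C9-Br7 breaks. In the substrate, O5 sits on the ring carbon C2 and carries a formal negative charge. In the allyl bromide, C9 carries Br7. In the products, O5 is bonded to C9 and Br7 is a bromide ion.

The step is a halide displacement at carbon by an aryloxide.

What is open for you here? How high is the barrier of this step, which kind of energy does that height belong to, and from which zero do you count it?

For what comes next, energies are gas-phase electronic energy, counted from the separate molecules, except where stated. The source of both geometries and energies is a neural network potential named OrbMol v2.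

So how high is it? The transition state of this step carries a barrier of 2.7 kcal/mol, in electronic energy, above the isolated molecules. The path was followed from a single starting conformer.

What happens when you change the kind of energy? You need one term for that. The treatment of low modes after Grimme places each vibration's entropy between that of a harmonic oscillator and that of a free rotor, the closer to the rotor the softer the vibration, and it keeps zero-point energy and enthalpy harmonic. With that treatment, the same transition state carries a barrier of 16.3 kcal/mol, in free energy (low modes treated after Grimme, at 298 K and 1 atm), above the isolated molecules. In free energy, the barrier counted from the separated molecules stands 13.6 kcal/mol higher than in electronic energy.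

And the zero? Two partners offer you a second one. With that zero, the saddle point carries a barrier of 20.5 kcal/mol, in electronic energy, above the two partners' complex. Counting from the complex of the two partners instead of the separated molecules puts 17.8 kcal/mol on the electronic barrier. Its companion in free energy is a barrier of 20.2 kcal/mol, in free energy, above the partners' complex. The potential stands in for ωB97M-V with def2-TZVPD.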